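`O=[C:3]([N:5]=[N+:8]=[N-:1])[c:4]1ccccc1Cl`

What actually changes in this loss of nitrogen when the ring on C3 is swapped for a different one?

Let us begin with everything the two reactions share, and keep the atom labels in view. In each starting molecule, C3 is a carbonyl carbon. It carries an azide chain through N5, running on to N8 and N1, and it carries a benzene ring through C4. Here is one reaction, `O=[C:3]([N:5]=[N+:8]=[N-:1])[c:4]1ccccc1Cl>>[N:1]#[N:8].O=[C:3]=[N:5][c:4]1ccccc1Cl`, and here is the other, `N#Cc1cc[c:4]([C:3](=O)[N:5]=[N+:8]=[N-:1])cc1>>N#Cc1cc[c:4]([N:5]=[C:3]=O)cc1.[N:8]#[N:1]`.

Read across either arrow and the same bonds are involved. C4-N5 forms, while C4-C3 breaks and N5-N8 breaks, all in the same step. C3-N5 rises to a double bond, and N8-N1 to a triple bond. N8 and N1 leave as a molecule of nitrogen, the ring ends up on N5, and the carbonyl oxygen stays on C3.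

Now for the one change, which is the group on C3. The chlorine of the 2-chlorophenyl member stands on the ring carbon next to C4. The cyano group of the 4-cyanophenyl member stands on the ring carbon opposite C4. C4 is itself a reacting atom: one of its bonds forms and one of its bonds breaks.

That leaves two open questions. How high is the barrier in each member? And how far has each of the three bonds come at each transition state?

Unless something else is named, an energy here is an electronic energy at ωB97M-V/def2-TZVP on geometries from B3LYP-D3(BJ)/def2-SVP in the gas phase, and a barrier is counted from the reactant at its lowest located minimum. In the calculation, going from the 4-cyanophenyl member to the 2-chlorophenyl member lowers the barrier in electronic energy above the reactant at its lowest located minimum at ωB97M-V/def2-TZVP//B3LYP-D3(BJ)/def2-SVP in the gas phase by 4.9 kcal/mol, from 31.9 kcal/mol to 27.0 kcal/mol.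

Now we can look inside the two transition states. Bond orders are Wiberg bond orders in the IAO basis, at B3LYP-D3(BJ)/def2-SVP. The change was made on the ring, and C4 is the place to begin. How do C4-N5 and C4-C3 stand against each other in the 2-chlorophenyl member? At the transition state of the 2-chlorophenyl member, C4-C3 and C4-N5 are about equally far along.

Then comes N5-N8, the bond to the departing nitrogen. At the transition state of the 2-chlorophenyl member, C4-N5 is less advanced than N5-N8, and at the transition state of the 2-chlorophenyl member, C4-C3 is less advanced than N5-N8. The 4-cyanophenyl member has its own pair of facts on that bond: at the transition state of the 4-cyanophenyl member, N5-N8 is further along than C4-N5, and at the transition state of the 4-cyanophenyl member, C4-C3 is less advanced than N5-N8.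

How do the two members compare, bond by bond and in how evenly the bonds change? The two members are about the same in the mean share of their change in bond order that the three forming and breaking bonds have made, the share of its change in bond order that C4-N5 has made, the share of its change in bond order that C4-C3 has made, the share of its change in bond order that N5-N8 has made and the synchronicity, all at the transition state.

Where on the path do the two saddle points lie? The transition state is early in both members.

And where does each step end, with the ring on N5 and the nitrogen molecule gone? The reaction energy in electronic energy between the separate, relaxed molecules of the two sides at ωB97M-V/def2-TZVP//B3LYP-D3(BJ)/def2-SVP in the gas phase for the 4-cyanophenyl member, -54.0 kcal/mol, is higher than that for the 2-chlorophenyl member, -59.1 kcal/mol.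

One last look at the two barriers: the barrier in electronic energy above the reactant at its lowest located minimum at B3LYP-D3(BJ)/def2-SVP in the gas phase for the 2-chlorophenyl member, 36.3 kcal/mol, is lower than that for the 4-cyanophenyl member, 41.0 kcal/mol.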